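`C/[N+:1]([O-:3])=[CH:9]/c1ccc(F)cc1.N#CC[C:6]#[CH:2]`

Two bonds have to be made, C9-C6 and O3-C2, and none is drawn as breaking in the reaction `C/[N+:1]([O-:3])=[CH:9]/c1ccc(F)cc1.N#CC[C:6]#[CH:2]>>C[N:1]1[O:3][CH:2]=[C:6](CC#N)[C@H:9]1c1ccc(F)cc1`. The step drawn here, read from left to right, is a 1,3-dipolar cycloaddition of a nitrone to an alkyne.

On the left stands the nitrone: N1 carries a methyl group, a formal positive charge and O3, which bears the formal negative charge, and N1 is double-bonded to C9. C9 holds one hydrogen and a fluorophenyl ring. On the right stands the alkyne, whose triple bond runs between C6 and C2. C2 is the terminal carbon and carries a hydrogen; C6 carries a cyanomethyl group. In the drawn product O3 is bound to C2 and C9 to C6, so a five-membered ring closes through N1, O3, C2, C6 and C9. C9-N1 drops to a single bond, and the formal charges on N1 and O3 are gone. C6-C2 is a double bond in that ring, with the cyanomethyl group on C6 next to C9, which keeps the fluorophenyl ring. N1-O3 is drawn as a single bond on both sides. C9 is a stereocentre as drawn.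

Two conventions apply from here on. Unless something else is named, an energy here is an electronic energy at B3LYP-D3(BJ)/def2-SVP in the gas phase and a barrier is counted from the complex of the two partners. By bond order is meant the Wiberg bond order in the IAO basis, by charge the IAO charge.

The atoms to watch along the path are the pairs C9, C6 and O3, C2. 24% into the stretch of the path in which the bonds change, the electronic energy at B3LYP-D3(BJ)/def2-SVP in the gas phase stands at 15.5 kcal/mol above the complex of the two partners; C9-C6 is 2.45 Å long (bond order 0.14), O3-C2 is 2.18 Å long (0.19).

Where does the transition state lie? 42% of the stretch of the path in which the bonds change lies before the transition state. How high does it stand? The calculation gives a 19.0 kcal/mol barrier at B3LYP-D3(BJ)/def2-SVP in the gas phase, in electronic energy, above the complex of the two partners. Beside it stands a 21.5 kcal/mol barrier at ωB97M-V/def2-TZVP//B3LYP-D3(BJ)/def2-SVP in the gas phase, in electronic energy, above the complex of the two partners. How far have the two forming bonds come there? At the transition state the two forming bonds stand, on average, at 33% of their change in bond order; under 40% counts as early and over 60% as late, so it is early; the per cent of the stretch measures something else, the place on the way. The path runs in one stage.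

On the product side of the transition state, C9-C6 and O3-C2 are again the bonds to read. 76% into the stretch of the path in which the bonds change, the electronic energy at B3LYP-D3(BJ)/def2-SVP in the gas phase stands at 2.5 kcal/mol below the complex of the two partners; C9-C6 is 1.84 Å long (bond order 0.76), O3-C2 is 1.64 Å long (0.83). From the point at 76% of that stretch the energy has 34.7 kcal/mol yet to fall to the minimum at the product end of the path. The step as a whole comes out with a -37.2 kcal/mol reaction energy at B3LYP-D3(BJ)/def2-SVP in the gas phase, in electronic energy, between the minima at the two ends of the path.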